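A: Start from the reactant as drawn, `[H]/[N:2]=[N:6]\[C:9](C)=[N:8]\C`. N2 carries a hydrogen and is doubly bonded to N6. N6 is singly bonded to C9. C9 bears a methyl group and is doubly bonded to N8, and N8 bears a methyl group of its own.

B: A chain of four atoms, then, with N2 at one end and N8 at the other. And the product?

A: `C[n:8]1[nH:2][n:6][c:9]1C`. The chain ends are joined: N8-N2 forms, and that is the only new bond. Nothing breaks. N2 keeps its hydrogen, and both methyl groups stay where they were.

B: What does the saddle point look like?

A: The reacting atoms N2, N6, C9 and N8 form a ring of four atoms there. The saddle point and the minima on both sides were optimised at B3LYP-D3(BJ)/def2-SVP; every other level is a single point on those geometries.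

B: Then the questions are these. How high is the barrier at the level of the optimisation? What do the other levels give for it, and for the reaction energy?

A: The convention comes before any number: unless something else is named, an energy here is an electronic energy at B3LYP-D3(BJ)/def2-SVP in the gas phase, and a barrier is counted from the minimum at the reactant end of the path. For the closure of N8-N2 the calculation finds a 47.9 kcal/mol barrier in electronic energy above the minimum at the reactant end of the path at B3LYP-D3(BJ)/def2-SVP in the gas phase. Between reactant and ring product it has a reaction energy in electronic energy between the minima at the two ends of the path at B3LYP-D3(BJ)/def2-SVP in the gas phase that comes to 20.5 kcal/mol.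

B: Take the level without the dispersion term next.

A: There the single points yield a 47.8 kcal/mol barrier in electronic energy above the minimum at the reactant end of the path at B3LYP/def2-SVP//B3LYP-D3(BJ)/def2-SVP in the gas phase. As a shift, going from B3LYP-D3(BJ)/def2-SVP to B3LYP/def2-SVP//B3LYP-D3(BJ)/def2-SVP, in electronic energy in the gas phase, moves the barrier, counted from the minimum at the reactant end of the path, by 0.0 kcal/mol, which counts as about the same. With it comes a reaction energy in electronic energy between the minima at the two ends of the path at B3LYP/def2-SVP//B3LYP-D3(BJ)/def2-SVP in the gas phase that comes to 20.2 kcal/mol.

B: Now the two levels with the other basis set.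

A: One of them returns a 51.6 kcal/mol barrier in electronic energy above the minimum at the reactant end of the path at M06-2X/def2-TZVP//B3LYP-D3(BJ)/def2-SVP in the gas phase. Against the optimisation level, going from B3LYP-D3(BJ)/def2-SVP to M06-2X/def2-TZVP//B3LYP-D3(BJ)/def2-SVP, in electronic energy in the gas phase, raises the barrier, counted from the minimum at the reactant end of the path, by 3.7 kcal/mol. Its two end points are separated by a reaction energy in electronic energy between the minima at the two ends of the path at M06-2X/def2-TZVP//B3LYP-D3(BJ)/def2-SVP in the gas phase that comes to 19.1 kcal/mol.

B: And the remaining one?

A: For the ring closure it has a 49.4 kcal/mol barrier in electronic energy above the minimum at the reactant end of the path at ωB97M-V/def2-TZVP//B3LYP-D3(BJ)/def2-SVP in the gas phase. Here going from B3LYP-D3(BJ)/def2-SVP to ωB97M-V/def2-TZVP//B3LYP-D3(BJ)/def2-SVP, in electronic energy in the gas phase, raises the barrier, counted from the minimum at the reactant end of the path, by 1.6 kcal/mol. The end points give a reaction energy in electronic energy between the minima at the two ends of the path at ωB97M-V/def2-TZVP//B3LYP-D3(BJ)/def2-SVP in the gas phase that comes to 18.5 kcal/mol.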